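`[CuH:5]<-1<-2(<-[CH:4](Cn3cc(CC=C)c4c(C(=O)Oc5cc(cnc5)Cl)cccc34)=[CH2:1]1)<-[P](C)(C)c1c(cccc1)[P:3]2(C)C`

On both sides of this step the fused ring system stays whole, with its ring nitrogen, its allyl group and its ester to a chlorinated aromatic ring, and both phosphorus atoms of the chelate, P3 among them, stay on Cu5. Here is the whole change: `[CuH:5]<-1<-2(<-[CH:4](Cn3cc(CC=C)c4c(C(=O)Oc5cc(cnc5)Cl)cccc34)=[CH2:1]1)<-[P](C)(C)c1c(cccc1)[P:3]2(C)C>>[Cu:5]<-1(<-[P](C)(C)c2ccccc2[P:3]1(C)C)[C@H:4](Cn1c2cccc(C(Oc3cc(Cl)cnc3)=O)c2c(c1)CC=C)[CH3:1]`. As drawn, the step is an insertion of an alkene into a copper-hydrogen bond that leaves copper on the inner carbon. On the starting side, Cu5 carries H5 as a hydride, along with the terminal alkene held side-on through C4 and C1. The ligands on Cu5 at the start include bis(dimethylphosphino)benzene. C1 is the bare methylene end of that alkene, and C4 carries a methylene link to the ring nitrogen. On the product side, C4 is a stereocentre that carries Cu5, and C1 is a methyl group. By the drawing, C1-H5 forms, and Cu5-H5 and Cu5-C1 break.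

The drawing leaves some things open. Which carbon takes the hydrogen, and was that a result or a choice? The direction of addition was fixed by the drawing and not chosen by the calculation, and the direction that puts Cu5 on C1 is not told here. The molecule also carries the allyl alkene and the ester, so does the hydride go to one of those before anything else? Whether the hydride would take another group of the molecule first was not examined. And which spin state was used? All three points were computed as singlets.

Now for the shape and the energy. The structures and energies were produced by a neural network potential named OrbMol v2; OrbMol v2 imitates ωB97M-V/def2-TZVPD, and a small network taught at that level on like steps corrected geometries and energies alike. How much has H5 left copper by the top of the path? Cu5-H5 passes from 1.58 Å at the start to 1.59 Å in the transition structure. How far along is its arrival on carbon? C1-H5 is 1.69 Å at the saddle point and 1.10 Å at the end. Does copper let go of C1 before the hydrogen arrives? Cu5-C1 stands at 2.08 Å in the transition structure, against 2.13 Å at the start and 2.93 Å at the end. What happens to the alkene link itself? C4-C1 is 1.36 Å at the start, 1.42 Å at the saddle and 1.53 Å at the end. What holds copper to the organic fragment once the step is over? Cu5-C4 is 2.00 Å at the end. And how does the chelate respond? At the saddle point Cu5-P3 is 2.24 Å, at the end 2.30 Å.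

That leaves the energy profile. The measure is gas-phase electronic energy, from the starting minimum. The path runs through a saddle point 9.5 kcal/mol above the start. The path was traced from one initial conformer. Counted from the start, the final form is 17.1 kcal/mol lower. The same profile carries a barrier that comes to 26.6 kcal/mol for the way back. Keep this beside the figures: zero-point energy is not part of the electronic energies, and a hydrogen moves in this step.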